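`C[N+:1]([B-:3](F)(F)[CH2:6][C:7](c1ccccc1)=[CH2:8])=[CH2:9]`

One bond has to be made, C8-C9, and one has to be broken, C6-B3, in `C[N+:1]([B-:3](F)(F)[CH2:6][C:7](c1ccccc1)=[CH2:8])=[CH2:9]>>C[N:1]([B:3](F)F)[CH2:9][CH2:8][C:7](c1ccccc1)=[CH2:6]`. The step drawn here, read from left to right, is a transfer of the allyl group from boron to the imine carbon within the adduct of an allylborane with an imine, over a ring of six, giving an aminoborane.

What else has to change for the two sides of the drawing to balance? On the left, C7 carries the phenyl ring and a double bond to C8, and C6 is a methylene end on boron. On the right, C7-C6 rises to a double bond, C8-C7 drops to a single bond, and N1-C9 drops to a single bond as well. The formal charges on N1 and B3 are gone on the right. Now count the atoms along the way: B3, C6, C7, C8, C9, N1. At the saddle point the calculation has these six in a ring, and the ring is a boat.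

The drawing stops there, and the questions that remain are questions of energy. How high is the saddle point? From which point is that height counted? What becomes of it when the energy is taken at another level on the same structures? Any figure needs its terms named in advance: unless something else is named, an energy here is an electronic energy at ωB97M-V/def2-TZVP on geometries from B3LYP-D3(BJ)/def2-SVP in the gas phase and a barrier is counted from the reactant at its lowest located minimum.

The saddle point of this step stands at a 16.3 kcal/mol barrier in electronic energy above the reactant at its lowest located minimum at ωB97M-V/def2-TZVP//B3LYP-D3(BJ)/def2-SVP in the gas phase. The reactant drawn here is one molecule. What of the minimum that the path itself reaches on the reactant side? From that minimum the calculation counts a 16.3 kcal/mol barrier in electronic energy above the minimum at the reactant end of the path at ωB97M-V/def2-TZVP//B3LYP-D3(BJ)/def2-SVP in the gas phase.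

Next comes the level, with the structures held as they are. Keeping the structures of the saddle point and of the minima on both sides as B3LYP-D3(BJ)/def2-SVP gave them, the barrier in electronic energy above the reactant at its lowest located minimum in the gas phase is 12.0 kcal/mol at B3LYP-D3(BJ)/def2-SVP, 13.3 kcal/mol at B3LYP-D3(BJ)/def2-TZVP, 10.2 kcal/mol at PBE0-D3(BJ)/def2-SVP, 16.2 kcal/mol at ωB97X-D/6-311+G(d,p) and 16.3 kcal/mol at ωB97M-V/def2-TZVP. What has to be known after that is how far each figure lies from the one belonging to the level that made the geometries. Set against B3LYP-D3(BJ)/def2-SVP, B3LYP-D3(BJ)/def2-TZVP//B3LYP-D3(BJ)/def2-SVP raises the barrier, counted from the reactant at its lowest located minimum, by 1.3 kcal/mol; both barriers are in electronic energy in the gas phase. Next, set against B3LYP-D3(BJ)/def2-SVP, PBE0-D3(BJ)/def2-SVP//B3LYP-D3(BJ)/def2-SVP lowers the barrier, counted from the reactant at its lowest located minimum, by 1.8 kcal/mol; both barriers are in electronic energy in the gas phase. And set against B3LYP-D3(BJ)/def2-SVP, ωB97X-D/6-311+G(d,p)//B3LYP-D3(BJ)/def2-SVP raises the barrier, counted from the reactant at its lowest located minimum, by 4.2 kcal/mol; both barriers are in electronic energy in the gas phase.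

One question remains: where does the path end, on the right of the drawing, once the aminoborane stands?

The step ends at a reaction energy that comes to -23.0 kcal/mol in electronic energy between the minima at the two ends of the path at ωB97M-V/def2-TZVP//B3LYP-D3(BJ)/def2-SVP in the gas phase. It also shows a reaction energy that comes to -22.4 kcal/mol in electronic energy between the minima at the two ends of the path at B3LYP-D3(BJ)/def2-SVP in the gas phase.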